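Take the reaction as drawn, and keep the labels in view: `CC(=O)[N-:2][N+:8](C)=[CH2:3].CO/[CH:5]=[CH:6]/C>>CO[C@H:5]1[N:2](C(C)=O)[N:8](C)[CH2:3][C@@H:6]1C`. Which bonds have to be made, and which broken? C3-C6 forms, and N2-C5 forms. Those are the two new bonds. Nothing is broken outright: C3-N8 drops to a single bond, and C6-C5 drops to a single bond. The step drawn here, read from left to right, is a 1,3-dipolar cycloaddition of an azomethine imine to an alkene.

Now look at each partner in turn. The azomethine imine is `CC(=O)[N-:2][N+:8](C)=[CH2:3]`. What does it carry? Read along the chain: N2 bears the formal negative charge and an acetyl group, N8 bears the formal positive charge and a methyl group, and C3 is a methylene end, doubly bonded to N8. A single bond joins N2 to N8, so the three atoms N2, N8 and C3 make up the chain that meets the alkene.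

The alkene is `CO/[CH:5]=[CH:6]/C`. What stands on its two carbons? C5 bears a methoxy group and one hydrogen, and C6 bears a methyl group and one hydrogen. As drawn it is the trans isomer, with the methoxy and methyl groups on opposite sides of the double bond.

Which end goes to which? The labels tell you: the methylene end C3 bonds to C6, the carbon with the methyl group, and N2, the nitrogen with the acetyl group, bonds to C5, the carbon with the methoxy group.

The product is `CO[C@H:5]1[N:2](C(C)=O)[N:8](C)[CH2:3][C@@H:6]1C`. It holds a ring of five atoms, three carbons and two nitrogens. Walk round it: C5, N2, N8, C3, C6, and back to C5. Both nitrogens are neutral as drawn. Look once more at the atoms of the new bonds: C3 carries two hydrogens beside N8, C6 a methyl group, C5 a methoxy group and N2 an acetyl group. Next to them stands N8 with its methyl group.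

The calculation takes this step through an endo saddle point and traces the path from there down to both ends. Endo and exo go by the alkene's methyl group here, and not by its ether group. How far along that path do C3-C6 and N2-C5 stand at the saddle point?

At B3LYP-D3(BJ)/def2-SVP in the gas phase: electronic energies, counted from the complex of the two partners; a bond's progress is the share made of its change in Wiberg bond order between the path's two ends. 11.2 kcal/mol up to the saddle point, -37.9 kcal/mol from end to end of the path. The saddle point in numbers: C3-C6 2.21 Å (bond order 0.36) and N2-C5 2.38 Å (bond order 0.21). At the saddle point the two forming bonds have come 29% of their way on the mean; its class, 120 steps computed alike, has a median of 31%, with eight of ten from 27% to 34%: this step lies inside that span. Cut in two at their median reaction energy, -37.5 kcal/mol, these steps stand so: the more downhill half has its saddle points at a median of 31%, the other half at 32%: within a point of each other: in this class the two halves do not part; this step is of the more downhill half. Over 87 classes computed alike the classes' saddle points lie at a median of 27% in the most downhill third of the classes, by their median reaction energies (-107.9 kcal/mol to -31.5 kcal/mol), of 39% in the middle third and of 51% in the third at the uphill end (-9.5 kcal/mol to +39.7 kcal/mol); this step's class, at -37.5 kcal/mol, stands in the first third; for related steps textbooks know this direction, the more downhill the earlier the saddle point, as the Hammond postulate. In this step's class the bonds have come within 4 points of the class's median in eight of ten or more of the steps: so much to allow for on a next step of the class.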